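`C=C/[C:9](OC(F)(F)F)=[CH:5]\[CH:8]=[CH:6]/[CH3:1]`

C9 carries a trifluoromethoxy group and a vinyl group, and it is double-bonded to C5. At the other end of the chain, C1 is a methyl carbon bonded to C6, and C8 stands between C5 and C6. The step as drawn is `C=C/[C:9](OC(F)(F)F)=[CH:5]\[CH:8]=[CH:6]/[CH3:1]>>C=C[C@@H:9](OC(F)(F)F)/[CH:5]=[CH:8]\[CH:6]=[CH2:1]`.

The step drawn here, read from left to right, is a [1,5]-sigmatropic hydrogen shift.

Which bonds must change? H1-C1 breaks and H1-C9 forms. C5-C9 drops to a single bond and C8-C5 rises to a double bond. C6-C8 drops to a single bond and C1-C6 rises to a double bond.

What would one expect from these groups? The forecaster reasoned that the trifluoromethyl group would weaken the oxygen's donation into C5-C9 and leave C9 moderately electrophilic. It expected this to lower the barrier slightly relative to the unsubstituted parent. The forecaster thought that the product would trade a conjugated triene for a diene plus an isolated vinyl group, and that the alkoxy group would move onto a saturated carbon. Each change was expected to cost stability, so the step should be clearly uphill.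

How high is the climb? Unless something else is named, an energy here is an electronic energy at ωB97M-V/def2-TZVP on geometries from B3LYP-D3(BJ)/def2-SVP in the gas phase and a barrier is counted from the reactant at its lowest located minimum. The calculation finds a 41.4 kcal/mol barrier above the reactant at its lowest located minimum, in electronic energy at ωB97M-V/def2-TZVP//B3LYP-D3(BJ)/def2-SVP in the gas phase. On the height of the saddle point, the blind forecast of 36.0 kcal/mol for the barrier in electronic energy above the reactant at its lowest located minimum at ωB97M-V/def2-TZVP//B3LYP-D3(BJ)/def2-SVP in the gas phase turned out 5.4 kcal/mol too low.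

What happens as other kinds of energy replace the bare electronic energy? Zero-point energy is the vibrational energy that a molecule keeps even in its lowest vibrational state. With that term included, the saddle point shows a 38.3 kcal/mol barrier above the reactant at its lowest located minimum, in electronic energy with zero-point energy at ωB97M-V/def2-TZVP//B3LYP-D3(BJ)/def2-SVP in the gas phase. Enthalpy comes next, with a 37.5 kcal/mol barrier above the reactant at its lowest located minimum, in enthalpy at ωB97M-V/def2-TZVP//B3LYP-D3(BJ)/def2-SVP in the gas phase. Free energy brings a 39.5 kcal/mol barrier above the reactant at its lowest located minimum, in free energy (harmonic, 1 atm) at ωB97M-V/def2-TZVP//B3LYP-D3(BJ)/def2-SVP in the gas phase. The treatment of low modes yields a 39.3 kcal/mol barrier above the reactant at its lowest located minimum, in free energy (low modes after Grimme, 1 atm) at ωB97M-V/def2-TZVP//B3LYP-D3(BJ)/def2-SVP in the gas phase. The standard state remains, with a 39.5 kcal/mol barrier above the reactant at its lowest located minimum, in free energy (harmonic, 1 M) at ωB97M-V/def2-TZVP//B3LYP-D3(BJ)/def2-SVP in the gas phase. Its counterpart with treated low modes is a 39.3 kcal/mol barrier above the reactant at its lowest located minimum, in free energy (low modes after Grimme, 1 M) at ωB97M-V/def2-TZVP//B3LYP-D3(BJ)/def2-SVP in the gas phase.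

From where is the climb counted? Up to this point, the zero has been the reactant at its lowest located minimum. The path has a starting point of its own, and from there the calculation has a 36.6 kcal/mol barrier above the minimum at the reactant end of the path, in electronic energy at ωB97M-V/def2-TZVP//B3LYP-D3(BJ)/def2-SVP in the gas phase.

Where does the step lead? The step carries a reaction energy of 6.0 kcal/mol between the reactant and the product, each at its lowest located minimum, in electronic energy at ωB97M-V/def2-TZVP//B3LYP-D3(BJ)/def2-SVP in the gas phase. The blind forecast of 6.0 kcal/mol for the reaction energy in electronic energy between the reactant and the product, each at its lowest located minimum at ωB97M-V/def2-TZVP//B3LYP-D3(BJ)/def2-SVP in the gas phase turned out exactly right, which counts as a hit. The path shows a reaction energy of 2.1 kcal/mol between the minima at the two ends of the path, in electronic energy at ωB97M-V/def2-TZVP//B3LYP-D3(BJ)/def2-SVP in the gas phase. Its ends also have a reaction energy of 5.0 kcal/mol between the minima at the two ends of the path, in electronic energy at B3LYP-D3(BJ)/def2-SVP in the gas phase.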